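`[CH:7](=C\c1ccccc1)/[C:2](=[O:5])[N:6]1[C@H:3](Cc2n(Cc3ccccc3)cnc2[CH2:4]1)[C:1](=O)O`

The fused ring system, the hand of C3 and the arrangement about the alkene at C7 stay the same on both sides of the step. The molecule is `[CH:7](=C\c1ccccc1)/[C:2](=[O:5])[N:6]1[C@H:3](Cc2n(Cc3ccccc3)cnc2[CH2:4]1)[C:1](=O)O`. No bond forms or breaks: this is a turn about the bond from carbon to nitrogen in a tertiary amide. The axis is C2-N6, and everything of interest sits on or beside it. N6 belongs to a ring fused to an imidazole, and that imidazole bears a benzyl group on its far side. Within the ring, N6 is flanked by C3, which holds the carboxylic acid through C1, and by C4, a ring methylene. On the other end of the axis, C2 carries O5 and C7, and C7 opens an alkene chain that ends in a phenyl ring. The source of both geometries and energies is a neural network potential, OrbMol v2.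

The drawing leaves several questions open. Which ring atom holds the side of O5 at each end of the turn? How do the groups on N6 stand once the carbonyl has left the plane of its neighbours? Does N6 stay flat or fold into a pyramid, and does the axis bond stretch? Do C2-C7 and C2-O5 answer to the turn? Does the neighbouring acid stay still? How much energy does the top cost, and do start and end lie level?

The side of O5 is held by C3 before the turn and by C4 after the turn. At the saddle point the dihedral angle O5-C2-N6-C4 comes to 61°; it is about 165° before the turn and about 0° after the turn, and the torsion O5-C2-N6-C3 reads -68° at the saddle point, against about 10° before the turn and about -160° after the turn. At the saddle point both groups on N6 lean toward O5, one on each face of the carbonyl plane. C2-N6 is 1.45 Å in the transition structure, against 1.38 Å before the turn and 1.38 Å after the turn, and the angle sum at N6 reads about 335° at the transition state, against 356° before the turn and 357° after the turn. C2-C7 is 1.48 Å at the transition state, against 1.49 Å before the turn and 1.49 Å after the turn, and C2-O5 runs from 1.22 Å before the turn to 1.21 Å in the transition state and to 1.22 Å after the turn. The potential was fitted to ωB97M-V in def2-TZVPD. A turn about C1-C3 comes with the motion. Barriers count from the starting minimum, as gas-phase electronic energy. The turn costs a barrier of 17.2 kcal/mol. The path was followed from a single initial conformer. The end lies 2.7 kcal/mol above the start, leaving 14.5 kcal/mol for the reverse step. Only one of the two ways over the top was calculated.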